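How high is the barrier of this step, when one saddle point can be quoted as several different numbers?

Good question, and we can begin with the structures, before any energy comes in. Here is the step as drawn: `CS[C:9](=[S:1])[O:8][C@H:5](C)[CH2:2]CC(=O)C(F)(F)F>>CS[C:9]([SH:1])=[O:8].C/[CH:5]=[CH:2]/CC(=O)C(F)(F)F`

Look at C9 on the left. It carries a methylthio group, the doubly bonded sulfur S1 and the oxygen O8. O8 is bonded to C5, and C5 bears a methyl group and one hydrogen. Next to C5 sits C2, which holds H2 and a chain of one methylene carbon and a ketone carbon with a trifluoromethyl group on it.

Now compare the two sides. H2-S1 forms, H2-C2 breaks and C5-O8 breaks. C2-C5 rises to a double bond, O8-C9 rises to a double bond, and C9-S1 drops to a single bond. The right side holds two molecules, `CS[C:9](=[O:8])[SH:1]` and `C/[CH:5]=[CH:2]/CC(=O)C(F)(F)F`. At the transition state the reacting atoms H2, S1, C9, O8, C5 and C2 form a ring of six atoms.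

As drawn, from left to right, this step is a Chugaev elimination.

That leaves three questions for you to keep in mind. How high does the saddle point stand above the reactant? What becomes of that number when the same structures are given to other methods? And where does the step end?

Throughout this answer, energies are given in electronic energy at ωB97M-V/def2-TZVP//B3LYP-D3(BJ)/def2-SVP in the gas phase and a barrier is counted from the reactant at its lowest located minimum, unless something else is named. On that footing the step has a barrier of 39.5 kcal/mol above the reactant at its lowest located minimum, in electronic energy at ωB97M-V/def2-TZVP//B3LYP-D3(BJ)/def2-SVP in the gas phase.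

Next, hold the structures still and change the method that supplies the energy. In the calculation, with the saddle point and the minima on both sides kept as optimised at B3LYP-D3(BJ)/def2-SVP, the barrier in electronic energy above the reactant at its lowest located minimum in the gas phase comes to 34.7 kcal/mol at B3LYP-D3(BJ)/def2-SVP, 41.4 kcal/mol at M06-2X/def2-TZVP, 37.0 kcal/mol at PBE0-D3(BJ)/def2-SVP, 37.2 kcal/mol at ωB97X-D/6-311+G(d,p) and 39.5 kcal/mol at ωB97M-V/def2-TZVP.

Each of these numbers can also be read against the level that produced the geometries. Take the methods one at a time. To begin with, from B3LYP-D3(BJ)/def2-SVP to M06-2X/def2-TZVP//B3LYP-D3(BJ)/def2-SVP the barrier, counted from the reactant at its lowest located minimum, rises by 6.7 kcal/mol; both barriers are in electronic energy in the gas phase. The next comparison is this one: from B3LYP-D3(BJ)/def2-SVP to PBE0-D3(BJ)/def2-SVP//B3LYP-D3(BJ)/def2-SVP the barrier, counted from the reactant at its lowest located minimum, rises by 2.3 kcal/mol; both barriers are in electronic energy in the gas phase. Then, from B3LYP-D3(BJ)/def2-SVP to ωB97X-D/6-311+G(d,p)//B3LYP-D3(BJ)/def2-SVP the barrier, counted from the reactant at its lowest located minimum, rises by 2.5 kcal/mol; both barriers are in electronic energy in the gas phase.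

All of these barriers belong to one and the same saddle point. That brings us to the far end of the path.

The step shows a reaction energy of 9.6 kcal/mol between the minima at the two ends of the path, in electronic energy at B3LYP-D3(BJ)/def2-SVP in the gas phase.

The path has a reaction energy of 8.5 kcal/mol between the minima at the two ends of the path, in electronic energy at ωB97M-V/def2-TZVP//B3LYP-D3(BJ)/def2-SVP in the gas phase.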